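Notes to self on the propene loss from `CCCC(=O)ON`, written out as `C[CH2:8][CH2:6][C:9](=O)ON>>C[CH:8]=[CH2:6].NO[CH:9]=O`.

The forecaster thought first of a fragmentation through a small ring. To read that off the drawing: H8 sits on C8, C8 is bonded to C6, and C6 is bonded to the carbonyl carbon C9. In the products, the former H8 is on C9 in `NO[CH:9]=O`, and the chain is left as `[CH2:6]=[CH:8]C`. So C9-H8 forms, C8-H8 breaks, C6-C9 breaks, and C6-C8 rises to a double bond. The reacting atoms H8, C8, C6 and C9 form a ring of four atoms at the transition state.

Now the forecaster's line of thought, kept short. The forecaster reasoned that a hydrogen handed across so small a ring would have to pass close to a carbon-carbon bond that is itself coming apart, and it reasoned that the orbital overlap along the transfer would be poor. It expected the barrier to be very large for that reason. The forecaster thought that the carbonyl group on C9 would help somewhat, since it pictured C9 as electrophilic and H8 as moving with some hydride character. It also thought that the methyl group on C8 would steady the growing alkene. The forecaster judged that none of these helpers would change the basic difficulty, so it expected the barrier to sit where four-centre eliminations usually sit.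

On geometry, the forecaster expected C6-C9 to be strongly stretched at the saddle point but still close enough for H8 to bridge the two fragments. It expected C9-H8 to be at an intermediate length, with the hydrogen near the midpoint of its transfer. The forecaster reasoned that bond making and bond breaking would be about equally developed, so it expected a central transition state.

Then the computed structure, bond by bond. I start with the new bond to hydrogen. The optimised saddle point has C9-H8 measuring 1.22 Å at the transition state, to be set beside C9-H8 measuring 1.12 Å at the product end of the path. The blind forecast of 1.45 Å for C9-H8 at the transition state was 0.23 Å too long. For the bond H8 is leaving, the reference is C8-H8 measuring 1.10 Å at the reactant end of the path, and the saddle point has C8-H8 measuring 1.81 Å at the transition state.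

Next the carbon-carbon bond that has to go. The path begins with C6-C9 measuring 1.51 Å at the reactant end of the path, and at the top the calculation finds C6-C9 measuring 1.67 Å at the transition state. On this distance: the forecast of 2.15 Å for C6-C9 was 0.48 Å too long.

Bond orders say how much of each change is done. A convention to remember: by bond order is meant the Wiberg bond order in the IAO basis, by charge the IAO charge, at B3LYP-D3(BJ)/def2-SVP. For the hydrogen's old bond, C8-H8 has covered 84% of the way to its product bond order at the transition state. For its new one, C9-H8 has covered 78% of the way to its product bond order. For the carbon-carbon bond, C6-C9 has covered 29% of the way to its product bond order, and along the path C8-H8 changes before C6-C9. The future alkene bond shows a C6-C8 bond order of 1.19 at the transition state. Over the whole set, the three forming and breaking bonds have made 63% of their change in bond order on average. Where that puts the saddle point on the path: the blind forecast that the transition state would be central does not hold: the saddle point is late.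

The charges are worth a line for later. C8 goes from -0.21 e on C8 at the reactant end of the path to 0.08 e on C8 at the transition state. C9 goes from 0.51 e on C9 at the reactant end of the path to 0.37 e on C9 at the transition state. H8 goes from 0.12 e on H8 at the reactant end of the path to 0.03 e on H8 at the transition state.

Energies come at the end. Convention: energies are given in electronic energy at M06-2X/def2-TZVP//B3LYP-D3(BJ)/def2-SVP in the gas phase, unless something else is named, and a barrier is counted from the minimum at the reactant end of the path. The fragmentation comes with a 32.1 kcal/mol reaction energy in electronic energy between the minima at the two ends of the path at M06-2X/def2-TZVP//B3LYP-D3(BJ)/def2-SVP in the gas phase. The climb to the four-membered saddle point is a barrier in electronic energy above the minimum at the reactant end of the path at M06-2X/def2-TZVP//B3LYP-D3(BJ)/def2-SVP in the gas phase that comes to 96.6 kcal/mol. As for that height, the blind forecast of 78.0 kcal/mol for the barrier in electronic energy above the minimum at the reactant end of the path at M06-2X/def2-TZVP//B3LYP-D3(BJ)/def2-SVP in the gas phase was 18.6 kcal/mol too low.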